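How much energy does it take to stitch a carbonyl group into a five-membered ring?

The step as drawn is `[CH:1]#[N+:8][O-:4].FC(F)(F)Oc1cccc([CH:3]=[O:5])c1>>FC(F)(F)Oc1cccc([C@@H:3]2[O:4][N:8]=[CH:1][O:5]2)c1`.

As drawn, from left to right, this step is a 1,3-dipolar cycloaddition of a nitrile oxide to a carbonyl group.

Partner A is `[CH:1]#[N+:8][O-:4]`, which bears C1, O4 and N8, and partner B is `[O:5]=[CH:3]c1cccc(OC(F)(F)F)c1`, which bears C3 and O5.

Which bonds have to change? Two bonds have to form. C1-O5 joins the terminal carbon of partner A to the carbonyl oxygen of partner B, and O4-C3 joins the oxygen of partner A to the carbonyl carbon of partner B. Read around, the ring of the product runs C3, O4, N8, C1, O5. C1-N8 is drawn triple on the left and double on the right, and O5-C3 drops to a single bond.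

Which groups sit at the reacting atoms? C1 carries one hydrogen. C3 carries one hydrogen and a benzene ring, and the trifluoromethoxy group stands meta to C3 on that ring.

Do the new bonds take shape in one passage, or does something wait along the way? The path has a single stage. The mode that crosses the saddle point has a single imaginary frequency of 486i cm-1, and C1-O5 makes up 75% of the stretching of the two forming bonds in the imaginary mode.

How long are the new contacts at that point, where the reacting atoms form a ring of five atoms? C1-O5 at the transition state, 1.90 Å, is shorter than O4-C3, 2.20 Å.

How far has each new bond come there? By bond order is meant the Wiberg bond order in the IAO basis, by charge the IAO charge, at B3LYP-D3(BJ)/def2-SVP. C1-O5 has made 34% of its change in bond order at the transition state, and O4-C3 has made 28% of its change in bond order. On the old bonds, the optimised structure has a C1-N8 bond order of 2.15 and an O5-C3 bond order of 1.52. And where does the saddle point lie between the two ends? On average the two forming bonds stand at 31% of their change in bond order, and the saddle point is early.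

Which partner gives electrons on the way up? The gap from the HOMO of partner B to the LUMO of partner A at B3LYP-D3(BJ)/def2-SVP, 7.8 eV, is larger than the gap from the HOMO of partner A to the LUMO of partner B at B3LYP-D3(BJ)/def2-SVP, 5.2 eV. In the calculation, partner A has given up 0.04 e of charge at the transition state, and partner B has taken up 0.04 e of charge at the transition state.

How high, then, is the pass? Unless something else is named, barriers are counted from the complex of the two partners and given in electronic energy with zero-point energy, in the gas phase, at ωB97X-D/def2-TZVP//B3LYP-D3(BJ)/def2-SVP. The climb comes out as a 23.5 kcal/mol barrier above the complex of the two partners, in electronic energy with zero-point energy at ωB97X-D/def2-TZVP//B3LYP-D3(BJ)/def2-SVP in the gas phase.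

Where does the step end, once the ring is closed? The path finishes with a reaction energy of -21.6 kcal/mol between the minima at the two ends of the path, in electronic energy with zero-point energy at ωB97X-D/def2-TZVP//B3LYP-D3(BJ)/def2-SVP in the gas phase.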